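The drawing `[CH:9]#[N+:3][CH2-:1].COc1ccc(C[C:6]#[CH:4])cc1>>COc1ccc(C[C:6]2=[CH:4][CH:9]=[N:3][CH2:1]2)cc1` tells me what has to be made: two new bonds, C9-C4 and C1-C6. Nothing has to break outright, though the triple bonds C4-C6 and C9-N3 each drop to a double bond in the product. C1 is the methylene end with the formal negative charge, next to the positive N3, and C9 is the carbon on the other side of that nitrogen. C4 is the terminal alkyne carbon, and C6 carries the side chain with the methoxyphenyl ring. Close both new bonds and the product has a five-membered ring holding one nitrogen. As drawn, from left to right, this step is a 1,3-dipolar cycloaddition of a nitrile ylide to an alkyne.

When I plan a reaction I want one number for its barrier, and I have learned to ask what that number stands on. How high is this step? Where does the count start? Does the number move when the same structures are handed to another method?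

The level is ωB97M-V/def2-TZVP//B3LYP-D3(BJ)/def2-SVP in the gas phase and the energies are given in electronic energy, unless something else is named; a barrier is counted from the separated molecules. On that footing the step has a barrier in electronic energy above the separated molecules at ωB97M-V/def2-TZVP//B3LYP-D3(BJ)/def2-SVP in the gas phase that comes to 8.8 kcal/mol.

The two molecules can also be taken from the complex they form on meeting, the minimum at the reactant end of the path. The same saddle point, seen from there, shows a barrier in electronic energy above the complex of the two partners at ωB97M-V/def2-TZVP//B3LYP-D3(BJ)/def2-SVP in the gas phase that comes to 13.6 kcal/mol. That makes two starting points for one saddle point, and the gap between them has a figure of its own. Counted from the complex of the two partners the barrier in electronic energy at B3LYP-D3(BJ)/def2-SVP in the gas phase is 5.6 kcal/mol higher than counted from the separated molecules. Keep basis-set superposition in mind: with a double-zeta basis, partners that sit close use each other's basis functions, so the complex and the saddle point both come out a few kcal/mol too low relative to the separated molecules.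

Now the method. The structures stay exactly as they are, and only the energy is taken again. What does the barrier do? With the saddle point and the minima on both sides kept as optimised at B3LYP-D3(BJ)/def2-SVP, the barrier in electronic energy above the separated molecules in the gas phase comes to 6.3 kcal/mol at B3LYP-D3(BJ)/def2-SVP, 7.8 kcal/mol at M06-2X/6-311+G(d,p), 10.1 kcal/mol at ωB97X-D/def2-TZVP and 8.8 kcal/mol at ωB97M-V/def2-TZVP. Reading across from the geometry's own level, set against B3LYP-D3(BJ)/def2-SVP, M06-2X/6-311+G(d,p)//B3LYP-D3(BJ)/def2-SVP raises the barrier, counted from the separated molecules, by 1.5 kcal/mol, both in electronic energy in the gas phase. Likewise, set against B3LYP-D3(BJ)/def2-SVP, ωB97X-D/def2-TZVP//B3LYP-D3(BJ)/def2-SVP raises the barrier, counted from the separated molecules, by 3.8 kcal/mol, both in electronic energy in the gas phase.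

Last, where does the step lead? The path ends with a reaction energy in electronic energy between the minima at the two ends of the path at ωB97M-V/def2-TZVP//B3LYP-D3(BJ)/def2-SVP in the gas phase that comes to -91.3 kcal/mol. It also shows a reaction energy in electronic energy between the minima at the two ends of the path at B3LYP-D3(BJ)/def2-SVP in the gas phase that comes to -88.1 kcal/mol.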